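In the nitrile oxide `FC(F)(F)[C:5]#[N+:4][O-:8]`, a trifluoromethyl group sits on C5, and C5 is joined to N4 by a triple bond. The atoms C5, N4 and O8 form an unbranched chain, with a formal positive charge on N4 and a formal negative charge on O8. In the alkyne `CC[C:6]#[C:3]C(=O)OC`, C6 carries an ethyl group and C3 carries a methyl ester group, attached through its carbonyl carbon. Each alkyne carbon thus has one substituent beside the triple bond C3-C6. The reaction as drawn is `FC(F)(F)[C:5]#[N+:4][O-:8].CC[C:6]#[C:3]C(=O)OC>>CC[c:6]1[o:8][n:4][c:5](C(F)(F)F)[c:3]1C(=O)OC`. As drawn, from left to right, this step is a 1,3-dipolar cycloaddition of a nitrile oxide to an alkyne. Two bonds form between the molecules. The new bond C5-C3 joins the carbon end of the nitrile oxide to the alkyne carbon that bears the ester. The new bond O8-C6 joins the oxygen end to the alkyne carbon that bears the ethyl group. The trifluoromethyl-bearing carbon is therefore paired with the ester-bearing carbon, and the oxygen with the ethyl-bearing carbon. C5-N4 and C3-C6, each a triple bond in its reactant, are both ring bonds in the product. N4 and O8 remain bonded to each other. At the saddle point, C5, N4, O8, C6 and C3 form a ring of five atoms. The product `CC[c:6]1[o:8][n:4][c:5](C(F)(F)F)[c:3]1C(=O)OC` is an isoxazole with a new ring of five atoms and no formal charges: O8 now bears C6 as well as N4, and C3 now bears C5 as well as C6 and the ester group. Both barriers are electronic energies in the gas phase, counted from the separated molecules, on geometries from B3LYP-D3(BJ)/def2-SVP. This step's barrier is 13.6 kcal/mol at B3LYP/def2-SVP and 6.3 kcal/mol at B3LYP-D3(BJ)/def2-SVP: it moves by -7.3 kcal/mol. That move has a median of -6.8 kcal/mol in its class (111 steps computed alike) and runs from -8.5 kcal/mol to -5.2 kcal/mol in eight of ten: this step lies inside that span. What to allow for on a next step of this class computed alike: 1.7 kcal/mol around the barrier at B3LYP/def2-SVP with the class's median added, as in eight of ten or more of these steps. On this step itself 13.6 kcal/mol with the median added gives 6.8 kcal/mol, 0.5 kcal/mol from the 6.3 kcal/mol at B3LYP-D3(BJ)/def2-SVP: within that allowance; without the median added the miss is 7.3 kcal/mol; this step is one of the 111 steps counted.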